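`C[C@H:6]([C:4](CC#N)=[O:3])[Si:9](C)(C)C>>C/[CH:6]=[C:4](\CC#N)[O:3][Si:9](C)(C)C`

`C[C@H:6]([C:4](C(=O)C(F)(F)F)=[O:3])[Si:9](C)(C)C>>C/[CH:6]=[C:4](\C(=O)C(F)(F)F)[O:3][Si:9](C)(C)C`

The pair shown is made of two reactions of a single class: from left to right as drawn, a 1,3-shift of a silyl group from carbon to oxygen each time.

The cyanomethyl member and the trifluoroacetyl member share one reacting frame. On each left-hand side, C4 is a carbonyl carbon, double-bonded to O3 and single-bonded to C6, and C6 carries a methyl group, a hydrogen and a trimethylsilyl group through its silicon, Si9. Each right-hand side is an isomer of its left-hand side. In both reactions, Si9-O3 forms and Si9-C6 breaks; C6-C4 rises to a double bond and C4-O3 drops to a single bond. The drawing fixes the configuration at C6 on the left-hand side and that of the new double bond on the right-hand side. The one group that is changed stands on C4. In the cyanomethyl member it is a methylene carbon bearing a cyano group; in the trifluoroacetyl member it is another carbonyl carbon bearing a trifluoromethyl group. On both sides of each reaction this group sits directly on C4, an atom whose bonds change, and its cyano or trifluoromethyl end lies further off.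

A reaction energy is, for both members, the difference between the reactant and the product, each at its lowest located minimum, left-hand side subtracted from right-hand side; reaction energies are ranked with their signs, the more negative being the lower, and not ranked at 1.0 kcal/mol or less apart; the reaction energies compared are electronic ones, from the single level B3LYP-D3(BJ)/def2-SVP; the four numbers rest on the structures optimised in the gas phase. In the gas phase, -9.4 kcal/mol is computed as the reaction energy of the cyanomethyl member, -14.7 kcal/mol as that of the trifluoroacetyl member; the two differ by 5.3 kcal/mol, with the trifluoroacetyl member the lower. The reaction energies in a conductor-like polarizable continuum model of acetonitrile are -8.0 kcal/mol (the cyanomethyl member) and -14.1 kcal/mol (the trifluoroacetyl member): the trifluoroacetyl member is lower in reaction energy by 6.1 kcal/mol. The difference, the trifluoroacetyl member's reaction energy less the cyanomethyl member's, is what a formal exchange would cost or give: the trifluoroacetyl member's reaction forwards together with the cyanomethyl member's backwards. From the gas phase to the conductor-like model of acetonitrile, +1.4 kcal/mol is the shift of the cyanomethyl member's reaction energy and +0.6 kcal/mol that of the trifluoroacetyl member's: the difference goes from -5.3 kcal/mol to -6.1 kcal/mol, a change of 0.8 kcal/mol. Within the class (196 counted pairs from 185 reactions), a reaction energy shifts by 1.9 kcal/mol in the median, a difference by 0.4 kcal/mol (sizes only); eight in ten differences change by 0.7 kcal/mol at most; for the 145 pairs that can be ranked in the gas phase, the ranking in the conductor-like model of acetonitrile is the same in 135, reversed in none and too close to call in 10; this pair was itself counted. If the pair is a new one of this class, the difference in the gas phase is kept as the estimate in the conductor-like model of acetonitrile, with 0.7 kcal/mol either way covering eight cases out of ten; the ranking is kept in 135 of 145 ranked pairs; one reaction energy alone shifts by 1.9 kcal/mol in the median, at least double the 0.4 kcal/mol of a difference; the counts compare one setting with the other and give no verdict on the continuum model. The rule, applied to this pair, misses by 0.8 kcal/mol, outside the 0.7 kcal/mol allowed; and the trifluoroacetyl member keeps the lower reaction energy from the gas phase to the conductor-like model of acetonitrile.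

How often such an estimate holds was counted on some computed cases of the class; for further cases it may hold less often.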